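Which bonds have to be made and which have to change in `[F:6][C:3][F:8].CC(C)(c1c(F)c(F)c(F)c(F)c1F)[C:9]#[CH:4]>>CC(C)(c1c(F)c(F)c(F)c(F)c1F)[C:9]1=[CH:4][C@:3]1([F:6])[F:8]`, and what stands at the reacting atoms?

As drawn, from left to right, this step is an addition of a singlet carbene to an alkyne (a cyclopropene forms).

Two bonds have to be made, C3-C4 and C3-C9, and both of them end on the carbene carbon C3. One bond changes as drawn: C4-C9 is a triple bond in the alkyne and a double bond in the product. No drawn bond breaks.

The reactant `[F:6][C:3][F:8]` is difluorocarbene, a molecule of three atoms. Its carbon C3 carries F6 and F8 and nothing else, so it has two bonds as drawn, and it bears no formal charge. F6 and F8 are joined to C3 by single bonds on both sides of the arrow.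

The reactant `[CH:4]#[C:9]C(C)(C)c1c(F)c(F)c(F)c(F)c1F` is a terminal alkyne, also without a formal charge. C4 is its end carbon and bears one hydrogen atom. C9 bears no hydrogen; its substituent is a saturated carbon atom that carries two methyl groups and a pentafluorophenyl ring. That ring has six carbon atoms: five of them bear fluorine, and the sixth is joined to the saturated carbon. The two ends of the triple bond therefore differ as drawn, with a hydrogen atom on C4 and a fully substituted carbon on C9. The methyl groups and the pentafluorophenyl ring stand at the same places on both sides of the arrow, and the link from C9 to the saturated carbon is a single bond in reactant and product alike.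

What is new in the product is a three-membered ring of C3, C4 and C9, in which C3 bears four single bonds, two of them to fluorine, C4 its hydrogen and C9 the substituted carbon.

Counted from the separated molecules; in this class two molecules meet at the saddle point; all at B3LYP-D3(BJ)/def2-SVP, geometries and harmonic frequencies too, as ideal gases at 298.15 K and 1 atm each.

The Gibbs free energy of activation is the electronic barrier plus the changes in zero-point energy and thermal enthalpy, plus the entropy term, which is minus the temperature times the change in entropy.

A correction of +11.8 kcal/mol leads from 3.1 kcal/mol in electronic energy to 14.9 kcal/mol in free energy.

By itself the entropy term is +11.6 kcal/mol: two molecules that moved freely are one unit at the saddle point, and that motion is now vibration.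

In the 35 reactions counted for this class the median correction is +11.8 kcal/mol, four in five from +10.7 kcal/mol to +12.3 kcal/mol; here it lies inside that range.

Adding 11.8 kcal/mol to the electronic barrier of each of these reactions gave the one in free energy to within 1.1 kcal/mol in at least four cases in five: the margin to keep.

Here: 14.9 kcal/mol by the sum, 14.9 kcal/mol by the calculation: 0.0 kcal/mol apart, inside the margin. On the same geometries the more reliable ωB97M-V/def2-TZVP gives this step an electronic barrier of 10.2 kcal/mol.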